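Which bonds have to be made and broken in `C[C@@H:8]1[CH:7]=[C:9](c2cccc(Cl)c2)[CH2:3][S:2]1(=O)=O>>C/[CH:8]=[CH:7]\[C:9](c1cccc(Cl)c1)=[CH2:3].O=[S:2]=O`? Read the labels and you have it. C8-S2 and C3-S2 break, and that takes both carbon-sulfur bonds away from S2. C8-C7 rises to a double bond, C9-C3 rises to a double bond, and C7-C9 drops to a single bond. Is any bond made between atoms that were unconnected? No: two bonds break, none forms, and the rest is a change in where the double bonds lie along four carbons.

Now look at what you start from. The reactant is a five-membered ring: S2, C3, C9, C7 and C8 in turn, with C8 bonded back to S2. S2 carries two doubly bonded oxygens, and both stay on it. C3 is a methylene carbon. C9 carries the aryl group, a phenyl ring with its chlorine meta to the point of attachment. C7 has one hydrogen and shares the ring's double bond with C9. C8 bears a methyl group and one hydrogen, and it is a stereocentre. Are the two carbons on sulfur alike? They are not: C3 has two hydrogens, while C8 has a hydrogen and the methyl group.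

And what do you end with? Two molecules, sulfur dioxide and a diene. The four carbons form an open chain, with C9-C3 and C8-C7 as its double bonds and C7-C9 as the single bond between them. The aryl group stays on C9 and the methyl group stays on C8. The stereocentre at C8 is gone, and as drawn the methyl group and C9 stand cis across C8-C7. All of this is one step: reactant, one transition state, products. How high is the barrier to it?

Each number in a solvent rests on single points at the gas-phase geometries, in electronic energy at B3LYP-D3(BJ)/def2-SVP, and is set against the gas phase; the barrier is counted from the minimum at the reactant end of the path; up to 0.5 kcal/mol counts as about the same. The calculation finds a barrier of 23.3 kcal/mol in the gas phase. In acetonitrile the conductor-like model raises the barrier by 1.7 kcal/mol and SMD raises it by 1.8 kcal/mol. In toluene the conductor-like model raises the barrier by 1.0 kcal/mol and SMD raises it by 0.9 kcal/mol. In the conductor-like model the barrier comes out 0.7 kcal/mol higher in acetonitrile than in toluene. By charge is meant the IAO charge. The labelled atoms are S2, C3, C9, C7 and C8, the ring atoms of the reactant; at them C8-S2 and C3-S2 break, C8-C7 and C9-C3 rise to double bonds, and C7-C9 drops to a single bond. At the transition state the labelled atoms bear 0.64 e less charge, signs aside, than at the reactant end of the path. In every 100 steps computed alike whose labelled atoms bear over 0.10 e less charge, signs aside, at the transition state, acetonitrile in the conductor-like model lowers the barrier in 31, raises it in 32 and leaves it about the same in 37: this step belongs to the 32 with the higher barrier; in SMD acetonitrile raises this step's barrier. On the same geometries the more reliable ωB97M-V/def2-TZVP gives this step a gas-phase barrier of 37.5 kcal/mol.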